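In `C1CO[B:8]([CH2:1][CH:7]=[CH2:2])O1.FC(F)C[CH:3]=[O:9]>>FC(F)C[C@@H:3]([CH2:2][CH:7]=[CH2:1])[O:9][B:8]1OCCO1`, the bonds to be made are C2-C3 and B8-O9, and the bond to be broken is C1-B8. As drawn, from left to right, this step is an allylboration of an aldehyde. Along the three-carbon chain, C7-C1 rises to a double bond and C2-C7 drops to a single bond, while O9-C3 drops to a single bond. The boron atom B8 sits in a five-membered ring on both sides of the arrow, and C3 carries a chain that ends in two fluorine atoms. At the saddle point, the reacting atoms C1, C7, C2, C3, O9 and B8 form a ring of six atoms with a boat shape. The saddle point and the minima on both sides were optimised at B3LYP-D3(BJ)/def2-SVP, and every other level below is a single point on those geometries. How high is the barrier at the geometry's own level? What do the other levels give for the same saddle point, and how far does each number lie from the first?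

Unless something else is named, an energy here is an electronic energy at B3LYP-D3(BJ)/def2-SVP in the gas phase, and a barrier is counted from the separated molecules. The calculation gives a barrier of 5.5 kcal/mol in electronic energy above the separated molecules at B3LYP-D3(BJ)/def2-SVP in the gas phase. The first single point brings a barrier of 5.3 kcal/mol in electronic energy above the separated molecules at M06-2X/6-31G(d)//B3LYP-D3(BJ)/def2-SVP in the gas phase. The second brings a barrier of 3.3 kcal/mol in electronic energy above the separated molecules at PBE0-D3(BJ)/def2-SVP//B3LYP-D3(BJ)/def2-SVP in the gas phase. The third brings a barrier of 11.8 kcal/mol in electronic energy above the separated molecules at ωB97M-V/def2-TZVP//B3LYP-D3(BJ)/def2-SVP in the gas phase. Two further levels share a functional and differ in basis set. The first of this pair carries a barrier of 8.9 kcal/mol in electronic energy above the separated molecules at ωB97X-D/def2-SVP//B3LYP-D3(BJ)/def2-SVP in the gas phase. Its partner carries a barrier of 13.6 kcal/mol in electronic energy above the separated molecules at ωB97X-D/6-311+G(d,p)//B3LYP-D3(BJ)/def2-SVP in the gas phase.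

The other end of the step is `[CH2:1]=[CH:7][CH2:2][C@H:3](CC(F)F)[O:9][B:8]1OCCO1`, with C2-C3 and B8-O9 in place and C1-B8 lost. For this end, the optimised structures yield a reaction energy of -46.3 kcal/mol in electronic energy between the separate, relaxed molecules of the two sides at B3LYP-D3(BJ)/def2-SVP in the gas phase. The first single point brings a reaction energy of -50.5 kcal/mol in electronic energy between the separate, relaxed molecules of the two sides at M06-2X/6-31G(d)//B3LYP-D3(BJ)/def2-SVP in the gas phase. Next stands a reaction energy of -48.4 kcal/mol in electronic energy between the separate, relaxed molecules of the two sides at PBE0-D3(BJ)/def2-SVP//B3LYP-D3(BJ)/def2-SVP in the gas phase. The third entry is a reaction energy of -43.6 kcal/mol in electronic energy between the separate, relaxed molecules of the two sides at ωB97M-V/def2-TZVP//B3LYP-D3(BJ)/def2-SVP in the gas phase. The pair that shares a functional has a reaction energy of -46.9 kcal/mol in electronic energy between the separate, relaxed molecules of the two sides at ωB97X-D/def2-SVP//B3LYP-D3(BJ)/def2-SVP in the gas phase. Its second member has a reaction energy of -41.5 kcal/mol in electronic energy between the separate, relaxed molecules of the two sides at ωB97X-D/6-311+G(d,p)//B3LYP-D3(BJ)/def2-SVP in the gas phase.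

What remains is the gap between each barrier and the number at the geometry's own level, taken in the same order. For the first single point, in electronic energy in the gas phase, the change from B3LYP-D3(BJ)/def2-SVP to M06-2X/6-31G(d)//B3LYP-D3(BJ)/def2-SVP moves the barrier, counted from the separated molecules, by 0.2 kcal/mol, which counts as about the same. For the second, in electronic energy in the gas phase, the change from B3LYP-D3(BJ)/def2-SVP to PBE0-D3(BJ)/def2-SVP//B3LYP-D3(BJ)/def2-SVP lowers the barrier, counted from the separated molecules, by 2.2 kcal/mol. For the third, in electronic energy in the gas phase, the change from B3LYP-D3(BJ)/def2-SVP to ωB97M-V/def2-TZVP//B3LYP-D3(BJ)/def2-SVP raises the barrier, counted from the separated molecules, by 6.3 kcal/mol. For the first member of the pair, in electronic energy in the gas phase, the change from B3LYP-D3(BJ)/def2-SVP to ωB97X-D/def2-SVP//B3LYP-D3(BJ)/def2-SVP raises the barrier, counted from the separated molecules, by 3.4 kcal/mol. For its partner, in electronic energy in the gas phase, the change from B3LYP-D3(BJ)/def2-SVP to ωB97X-D/6-311+G(d,p)//B3LYP-D3(BJ)/def2-SVP raises the barrier, counted from the separated molecules, by 8.1 kcal/mol.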